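Question: for the step `C=[C:1](C)[N:7](N)/[N:5]=C\N>>C=[C:1](C)[N:5]([CH-]N)[N:7]=[NH2+]`, what would somebody who sees only the structures forecast for the barrier, for the lengths of the two changing bonds and for the position of the transition state, and what does the calculation give?

The forecaster pictured a shift of a vinyl carbon from one nitrogen to its neighbour. It reasoned that the migrating carbon would bridge the two nitrogens and be partly bound to both. The forecaster thought that the pi system of the vinyl group could interact with both nitrogens at once, and that the methyl group would help a little by steadying positive character on the migrating carbon. The forecaster argued that the product carries separated charges with nothing around it to steady them, so that the step should cost a great deal of energy. It reasoned that a push from one nitrogen lone pair and a donation from the amino nitrogen would ease the cost somewhat, but that the step would still be hard. The forecaster concluded that the barrier should be high. The forecaster inferred that the transition state should lie late, since the product was thought to stand much above the reactant. It expected the forming bond to be the shorter of the two, with the breaking bond considerably stretched and the carbon already leaning toward its destination.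

Now the structures as drawn. In the reactant `C=[C:1](C)[N:7](N)/[N:5]=C\N` the carbon C1 carries a methylene end and a methyl group and is bonded to N7. N7 also bears an amino group and is joined to N5. In the product `C=[C:1](C)[N:5]([CH-]N)[N:7]=[NH2+]` the same carbon stands on N5. Two bonds change: C1-N5 forms and N7-C1 breaks. C1, N5 and N7 make up a ring of three atoms at the transition state.

As for the course of the shift, the path has a single stage. The geometry comes next. The calculation starts from an N7-C1 distance of 1.40 Å at the reactant end of the path and ends at a C1-N5 distance of 1.45 Å at the product end of the path. Between them, at the saddle point, it gives 1.56 Å for C1-N5 and 1.72 Å for N7-C1 at the transition state.

How far each bond has come is a matter of bond orders, and here the bond orders are of Wiberg's kind, in the IAO basis and the charges are IAO charges, at B3LYP-D3(BJ)/def2-SVP. The calculation finds that C1-N5 has made 75% of its change in bond order at the transition state, and that N7-C1 has made 52% of its change in bond order. It also gives a synchronicity of 0.82 at the transition state. On N7 the calculation puts a charge of 0.02 e on N7 at the reactant end of the path and a charge of -0.25 e on N7 at the transition state.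

Now the energies, with their convention: unless something else is named, an energy here is an electronic energy at M06-2X/def2-TZVP on geometries from B3LYP-D3(BJ)/def2-SVP in the gas phase, and a barrier is counted from the minimum at the reactant end of the path. The calculation gives a barrier of 68.6 kcal/mol in electronic energy above the minimum at the reactant end of the path at M06-2X/def2-TZVP//B3LYP-D3(BJ)/def2-SVP in the gas phase. For the step as a whole it gives a reaction energy of 28.1 kcal/mol in electronic energy between the minima at the two ends of the path at M06-2X/def2-TZVP//B3LYP-D3(BJ)/def2-SVP in the gas phase.

The verdicts, item by item. On the barrier: the blind forecast of 45.0 kcal/mol for the barrier in electronic energy above the minimum at the reactant end of the path at M06-2X/def2-TZVP//B3LYP-D3(BJ)/def2-SVP in the gas phase came out 23.6 kcal/mol too low. On the forming bond: the blind forecast of 1.85 Å for C1-N5 at the transition state came out 0.29 Å too long. On the breaking bond: the forecast of 2.05 Å for N7-C1 came out 0.33 Å too long. On the position of the transition state: the blind forecast that the transition state would be late holds: this is a late transition state.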